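On seeing `NC([CH:2]=[O:5])[CH:4](O)[OH:9]` beside `NC([CH2:2][OH:5])[C:4](=[O:9])O`, the forecaster thought of an internal redox shift in which a hydride and a proton would travel in the same step. The drawn structures set the frame. C4 carries two hydroxyl groups and the hydrogen H4. C2 is the aldehyde carbon, doubly bonded to O5. Both carbons are attached to the central carbon that bears the amino group. In the labelled reaction `NC([CH:2]=[O:5])[CH:4](O)[OH:9]>>NC([CH2:2][OH:5])[C:4](O)=[O:9]` the C4-H4 bond breaks and the C2-H4 bond forms, while the O9-H9 bond breaks and the O5-H9 bond forms. C4-O9 rises to a double bond and C2-O5 drops to a single bond.

The forecaster reasoned that the product pair of functional groups should lie below the starting pair in energy, and that this should pull the saddle point toward the reactant side. It reasoned that a hydride passing between two carbons on the same central atom would be costly in itself. It expected the coupling to the proton transfer to add to that cost, so that the barrier would stay high. For the proton, the forecaster pictured a comfortable passage from oxygen to oxygen around the ring. It expected H9 to remain closer to O9 than to O5 at the saddle point, with the forming bond stretched more than the breaking one.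

Turning to the optimised structures, the reacting atoms form a ring of six atoms at the transition state, and the vibrational analysis yields a single imaginary frequency of 1236i cm-1. The proton's donor bond starts from an O9-H9 distance of 0.97 Å at the reactant end of the path. At the saddle point the geometry has an O9-H9 distance of 1.06 Å at the transition state. On this breaking bond, the forecast of 1.13 Å for O9-H9 came out 0.07 Å too long, which counts as a hit. The acceptor side is described by an O5-H9 distance of 1.48 Å, to be set against an O5-H9 distance of 0.97 Å at the product end of the path. The blind forecast of 1.30 Å for O5-H9 at the transition state came out 0.18 Å too short.

The hydride's two contacts are a C4-H4 distance of 1.58 Å and a C2-H4 distance of 1.49 Å. The motion along the imaginary mode can be apportioned among the four bonds: C4-H4 makes up 41% of the stretching of the four forming and breaking bonds in the imaginary mode, and C2-H4 makes up 40% of the stretching of the four forming and breaking bonds in the imaginary mode. For the proton's bonds, O5-H9 makes up 13% of the stretching of the four forming and breaking bonds in the imaginary mode, and O9-H9 makes up 6% of the stretching of the four forming and breaking bonds in the imaginary mode.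

A word on definitions is needed for the electronic analysis: bond orders are Wiberg bond orders in the IAO basis and charges are IAO charges. The calculation assigns a charge of 0.09 e on H4 at the reactant end of the path and a charge of -0.04 e on H4 at the transition state. The carbon it leaves carries a charge of 0.30 e on C4 at the reactant end of the path and a charge of 0.47 e on C4 at the transition state. In terms of bond order, C4-H4 has covered 60% of the way to its product bond order, and C2-H4 has covered 47% of the way to its product bond order. For the proton, O9-H9 has covered 26% of the way to its product bond order, and O5-H9 has covered 25% of the way to its product bond order. As for the sequence, along the path C4-H4 changes before O9-H9, and along the path O5-H9 lags behind C2-H4. Along the path the bonds change in one stage, with a synchronicity of 0.76 at the transition state. Over the whole set, the four forming and breaking bonds have made 40% of their change in bond order on average at the transition state. Regarding the location of the saddle point, the blind forecast that the transition state would be early holds: the saddle point is early.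

The energies remain, and their convention comes with them: barriers are counted from the minimum at the reactant end of the path; unless something else is named they are given in electronic energy, in the gas phase, at B3LYP-D3(BJ)/def2-SVP. The step as a whole shows a -21.6 kcal/mol reaction energy in electronic energy between the minima at the two ends of the path at B3LYP-D3(BJ)/def2-SVP in the gas phase. The climb to the saddle point comes out as a barrier of 44.0 kcal/mol in electronic energy above the minimum at the reactant end of the path at B3LYP-D3(BJ)/def2-SVP in the gas phase. The blind forecast of 38.0 kcal/mol for the barrier in electronic energy above the minimum at the reactant end of the path at B3LYP-D3(BJ)/def2-SVP in the gas phase came out 6.0 kcal/mol too low.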